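`C[C:2]#[C:4][CH2:8][O:9][S@@:3](=O)C1CC1`

Two bonds are at stake, C2-S3 and C8-O9, and `C[C:2]#[C:4][CH2:8][O:9][S@@:3](=O)C1CC1>>C[C:2](=[C:4]=[CH2:8])[S:3](=O)(C1CC1)=[O:9]` draws them: C2-S3 forms, C8-O9 breaks. The same drawing tells what else has to happen. C4-C8 rises to a double bond, C2-C4 is drawn triple on the left and double on the right, and O9-S3 is drawn single on the left and double on the right. The chain S3, O9, C8, C4, C2 holds five atoms and the new bond joins its two ends, so the reacting atoms form a ring of five atoms.

That drawing carries the cyclopropyl group on S3, as in `C[C:2]#[C:4][CH2:8][O:9][S@@:3](=O)C1CC1`. The second member, `C[C:2]#[C:4][CH2:8][O:9][S@:3](=O)c1cccc(Cl)c1`, carries the 3-chlorophenyl group there. The one change thus sits directly on S3, an atom that gains a bond to C2.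

A sceptic wants several things known before saying anything about this change. Does the barrier move at all, and in which direction? How long are C2-S3 and C8-O9 at each transition state? How evenly do they change?

The convention has to stand before any energy: here the level is ωB97M-V/def2-TZVP//B3LYP-D3(BJ)/def2-SVP in the gas phase, energies are told in electronic energy and a barrier is measured from the minimum at the reactant end of the path, save where something else is named. In the calculation, from the 3-chlorophenyl member to the cyclopropyl member the barrier in electronic energy above the minimum at the reactant end of the path at ωB97M-V/def2-TZVP//B3LYP-D3(BJ)/def2-SVP in the gas phase goes down by 3.2 kcal/mol, from 32.8 kcal/mol to 29.6 kcal/mol. Is that gap tied to the functional? The method of the geometries comes to a barrier for the cyclopropyl member of 35.2 kcal/mol in electronic energy above the minimum at the reactant end of the path at B3LYP-D3(BJ)/def2-SVP in the gas phase. For the 3-chlorophenyl member it comes to a barrier for the 3-chlorophenyl member of 33.7 kcal/mol in electronic energy above the minimum at the reactant end of the path at B3LYP-D3(BJ)/def2-SVP in the gas phase.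

Now the transition states. The group stands on S3. The next bond to ask about is C2-S3: how long is it at the saddle point? C2-S3 at the transition state of the cyclopropyl member, 1.96 Å, is shorter than that bond at the transition state of the 3-chlorophenyl member, 2.28 Å. And what of C8-O9, whose oxygen O9 is joined to S3? C8-O9 at the transition state of the 3-chlorophenyl member, 1.88 Å, is longer than that bond at the transition state of the cyclopropyl member, 1.63 Å.

Lengths need a companion measure, the share of its change that each bond has made, and that measure needs its scale named: by bond order is meant the Wiberg bond order in the IAO basis, at B3LYP-D3(BJ)/def2-SVP. For the two bonds at stake, the mean share of their change in bond order that the two forming and breaking bonds have made at the transition state of the 3-chlorophenyl member, 46%, is smaller than that at the transition state of the cyclopropyl member, 54%. How evenly do they change? The synchronicity at the transition state of the 3-chlorophenyl member, 0.94, is larger than that at the transition state of the cyclopropyl member, 0.52. Which bond is further along in the cyclopropyl member? At the transition state of the cyclopropyl member, C8-O9 is less advanced than C2-S3. Where on the path does the saddle point stand? In the calculation, the transition state is central in both members.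

The end of the step still has to be checked. The reaction energy in electronic energy between the minima at the two ends of the path at ωB97M-V/def2-TZVP//B3LYP-D3(BJ)/def2-SVP in the gas phase for the 3-chlorophenyl member, -12.2 kcal/mol, and that for the cyclopropyl member, -11.6 kcal/mol, are about the same.

And the barrier against the C2-S3 distance at the transition state, do the two go along in this pair?

In this pair the lower barrier in electronic energy above the minimum at the reactant end of the path at ωB97M-V/def2-TZVP//B3LYP-D3(BJ)/def2-SVP in the gas phase goes with the shorter C2-S3 distance at the transition state.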